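The question is how high the barrier of the step `CC[C:4]#[N+:2][O-:1].CS[C:8]#[C:3]C>>CC[c:4]1[n:2][o:1][c:8](SC)[c:3]1C` stands and what that number means.

In `CC[C:4]#[N+:2][O-:1]` the ethyl group sits on C4, C4 is joined by a triple bond to N2, and N2 carries O1; N2 bears the positive and O1 the negative formal charge. In `C[C:3]#[C:8]SC` the methylthio group sits on C8 and the methyl group on C3, at the two ends of the triple bond. Two bonds must form, C4-C3 and O1-C8, and a ring of five atoms closes in `CC[c:4]1[n:2][o:1][c:8](SC)[c:3]1C`, with the methylthio group on the ring carbon next to O1.

As drawn, from left to right, this step is a 1,3-dipolar cycloaddition of a nitrile oxide to an alkyne.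

The forecaster reasoned that the nitrile oxide should be a reactive partner and that the alkyne should be a stiff one with some distortion cost. The forecaster argued that the sulfur group should raise the high-lying orbital of the alkyne, which should lower the barrier a little. The methyl group on C3 should add some hindrance against the ethyl group on C4. The forecaster reasoned that the whole step should release energy, since two pi bonds would become two sigma bonds and the new ring would gain stabilisation.

For the energies, here the level is ωB97M-V/def2-TZVP//B3LYP-D3(BJ)/def2-SVP in the gas phase, energies are told in electronic energy and a barrier is measured from the separated molecules, save where something else is named. On that footing the calculation gives a barrier of 17.5 kcal/mol in electronic energy above the separated molecules at ωB97M-V/def2-TZVP//B3LYP-D3(BJ)/def2-SVP in the gas phase. The blind forecast of 13.0 kcal/mol for the barrier in electronic energy above the separated molecules at ωB97M-V/def2-TZVP//B3LYP-D3(BJ)/def2-SVP in the gas phase turned out 4.5 kcal/mol too low.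

The bare electronic value is the start of a walk through the kinds of energy. Zero-point energy is the energy of vibration that a molecule keeps even in its lowest vibrational state. With that term included comes a barrier of 18.3 kcal/mol in electronic energy with zero-point energy above the separated molecules at ωB97M-V/def2-TZVP//B3LYP-D3(BJ)/def2-SVP in the gas phase. Next stands a barrier of 17.8 kcal/mol in enthalpy above the separated molecules at ωB97M-V/def2-TZVP//B3LYP-D3(BJ)/def2-SVP in the gas phase. Free energy follows, with a barrier of 31.6 kcal/mol in free energy (harmonic, 1 atm) above the separated molecules at ωB97M-V/def2-TZVP//B3LYP-D3(BJ)/def2-SVP in the gas phase. The treatment of the low modes brings a barrier of 31.7 kcal/mol in free energy (low modes after Grimme, 1 atm) above the separated molecules at ωB97M-V/def2-TZVP//B3LYP-D3(BJ)/def2-SVP in the gas phase. A change of standard state gives a barrier of 29.7 kcal/mol in free energy (harmonic, 1 M) above the separated molecules at ωB97M-V/def2-TZVP//B3LYP-D3(BJ)/def2-SVP in the gas phase and a barrier of 29.8 kcal/mol in free energy (low modes after Grimme, 1 M) above the separated molecules at ωB97M-V/def2-TZVP//B3LYP-D3(BJ)/def2-SVP in the gas phase.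

Up to here every count starts from the separated molecules. The second starting point is the complex that the two partners form, which yields a barrier of 23.4 kcal/mol in electronic energy above the complex of the two partners at ωB97M-V/def2-TZVP//B3LYP-D3(BJ)/def2-SVP in the gas phase. The same zero serves for a barrier of 22.3 kcal/mol in enthalpy above the complex of the two partners at ωB97M-V/def2-TZVP//B3LYP-D3(BJ)/def2-SVP in the gas phase. It also serves for a barrier of 26.5 kcal/mol in free energy (harmonic, 1 atm) above the complex of the two partners at ωB97M-V/def2-TZVP//B3LYP-D3(BJ)/def2-SVP in the gas phase and a barrier of 24.9 kcal/mol in free energy (low modes after Grimme, 1 atm) above the complex of the two partners at ωB97M-V/def2-TZVP//B3LYP-D3(BJ)/def2-SVP in the gas phase.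

What remains is where the step leads. The path ends with a -75.7 kcal/mol reaction energy in electronic energy between the minima at the two ends of the path at ωB97M-V/def2-TZVP//B3LYP-D3(BJ)/def2-SVP in the gas phase. The same two minima show a -70.2 kcal/mol reaction energy in electronic energy between the minima at the two ends of the path at B3LYP-D3(BJ)/def2-SVP in the gas phase. The two sides have a -81.7 kcal/mol reaction energy in electronic energy between the separate, relaxed molecules of the two sides at ωB97M-V/def2-TZVP//B3LYP-D3(BJ)/def2-SVP in the gas phase. The blind forecast of -66.0 kcal/mol for the reaction energy in electronic energy between the separate, relaxed molecules of the two sides at ωB97M-V/def2-TZVP//B3LYP-D3(BJ)/def2-SVP in the gas phase turned out 15.7 kcal/mol too high.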